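Which bonds change in `C[C:9](=[CH2:7])[CH2:5][S@@:2](C)=[N:4]C(=O)c1ccc(Br)cc1>>C[C:9]([CH2:7][N:4](C(=O)c1ccc(Br)cc1)[S:2]C)=[CH2:5]`, and how high is the barrier of this step?

C7-N4 has to be made and C5-S2 has to be broken. As drawn, from left to right, this step is a [2,3] rearrangement of an allyl sulfilimine to an N-allyl sulfenamide. In the reactant, the sulfur atom S2 carries three groups as drawn: a methyl group, a three-carbon chain attached through its methylene carbon C5, and N4, which is joined to S2 by a double bond. S2 is drawn as a stereocentre. Along the chain, C5 is bonded to C9, which carries a methyl group and is joined by a double bond to the terminal methylene carbon C7. N4 also carries a para-bromobenzoyl group, attached through the carbonyl carbon, and has no bond to the chain in the reactant.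

The new bond joins N4 to the terminal carbon C7, and C5-S2 is lost in the same step. C7-C9 drops to a single bond, and C9-C5 rises to a double bond. The sulfur-nitrogen bond is drawn double on the left and single on the right. In the product, N4 is an amide nitrogen bearing the para-bromobenzoyl group, C7 and S2; S2 bears the methyl group and N4 and is no longer a stereocentre; and C5 is now the terminal methylene carbon of the new carbon-carbon double bond.

Electronic energies in the gas phase, barriers from the reactant at its lowest located minimum; both levels on geometries from B3LYP-D3(BJ)/def2-SVP. At M06-2X/def2-TZVP this step's barrier is 27.3 kcal/mol, at ωB97M-V/def2-TZVP 28.6 kcal/mol: a move by +1.3 kcal/mol. The class's own record, 70 steps computed alike: a median move of +1.3 kcal/mol, eight of ten from +0.8 kcal/mol to +1.7 kcal/mol: this step lies inside that span. On a next step computed alike the M06-2X/def2-TZVP barrier and the class's median together estimate the barrier that ωB97M-V/def2-TZVP would give, allowance 0.5 kcal/mol: it held in eight of ten or more of these steps. Left as it stands, this step's 27.3 kcal/mol at M06-2X/def2-TZVP lies 1.3 kcal/mol from its barrier at ωB97M-V/def2-TZVP; after the median is added the sum, 28.6 kcal/mol, stands 0.0 kcal/mol away, within the allowance. This step belongs to the 70 steps counted.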